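`C[C:8]#[N+:6][N-:4]c1ccccc1.C[Se][CH:3]=[CH2:1]`

I start with the ring of five atoms in which the bonds change. Three of them, C8, N6 and N4, come from `C[C:8]#[N+:6][N-:4]c1ccccc1`. Two of them, C3 and C1, come from `C[Se][CH:3]=[CH2:1]`.

I read the chain of three atoms. A methyl group stands on C8, C8 is triply bonded to N6, N6 is bonded to N4, and a phenyl group stands on N4. N6 carries the formal plus charge and N4 the formal minus charge. I read the other molecule. C3 carries the methylselenyl group and a double bond to C1, and C1 is a methylene end.

Each molecule brings two ends. C8 and N4 close the chain, C3 and C1 close the double bond. Two pairings are open, and that is the fork.

I write down the substituted carbon at carbon path: `C[C:8]#[N+:6][N-:4]c1ccccc1.C[Se][CH:3]=[CH2:1]>>C[Se][C@@H:3]1[C:8](C)=[N:6][N:4](c2ccccc2)[CH2:1]1`. Here C8-C3 forms and N4-C1 forms in the same step.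

I write down the substituted carbon at nitrogen path: `C[C:8]#[N+:6][N-:4]c1ccccc1.C[Se][CH:3]=[CH2:1]>>C[Se][C@@H:3]1[N:4](c2ccccc2)[N:6]=[C:8](C)[CH2:1]1`. Here C8-C1 forms and N4-C3 forms in the same step.

Both products hold a new five-membered ring, with C3 and C1 singly bonded and C8 and N6 now doubly bonded. I can read off what separates them. C3 is bonded to C8 in one ring and to N4 in the other.

Now I put down what is open. How far have the forming bonds come at each transition state? How high is each barrier? Do the two paths part, and if they do, where?

I fix the scale for the bonds: bond orders are Wiberg bond orders in the IAO basis and charges are IAO charges, at B3LYP-D3(BJ)/def2-SVP. I follow the substituted carbon at carbon path up to its saddle point, and there on average the two forming bonds stand at 23% of their change in bond order at the transition state of the substituted carbon at carbon path. I go to the saddle point of the substituted carbon at nitrogen path, and there on average the two forming bonds stand at 20% of their change in bond order at the transition state of the substituted carbon at nitrogen path. Where on the path do these saddle points lie? The transition state is early in both paths.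

Now the energies, and I fix the convention: here the level is ωB97M-V/def2-TZVP//B3LYP-D3(BJ)/def2-SVP in the gas phase, energies are told in electronic energy and a barrier is measured from the separated molecules, save where something else is named. I go straight to the height of each saddle point. The barrier in electronic energy above the separated molecules at ωB97M-V/def2-TZVP//B3LYP-D3(BJ)/def2-SVP in the gas phase on the substituted carbon at carbon path, 4.9 kcal/mol, and that on the substituted carbon at nitrogen path, 4.9 kcal/mol, are about the same. I write it as one gap: the barrier in electronic energy above the separated molecules at ωB97M-V/def2-TZVP//B3LYP-D3(BJ)/def2-SVP in the gas phase of the substituted carbon at nitrogen path and that of the substituted carbon at carbon path lie 0.0 kcal/mol apart, which counts as about the same. As for a verdict, the substituted carbon at carbon path and the substituted carbon at nitrogen path lie too close to name a winner.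

Next I lay the two saddle points side by side, one question at a time. How much of the bond change has each one made? The mean share of their change in bond order that the two forming bonds have made at the transition state of the substituted carbon at carbon path, 23%, and that at the transition state of the substituted carbon at nitrogen path, 20%, are about the same. How evenly do the two forming bonds share the change? The synchronicity at the transition state of the substituted carbon at carbon path, 0.90, is larger than that at the transition state of the substituted carbon at nitrogen path, 0.68.

Where does the charge stand? I begin with the carbon that carries the methyl group. The charge on C8 at the transition state of the substituted carbon at carbon path, 0.09 e, is more positive than that at the transition state of the substituted carbon at nitrogen path, 0.06 e. I go on to the nitrogen that carries the phenyl group, and I read -0.22 e on N4 at the transition state of the substituted carbon at carbon path beside -0.24 e on N4 at the transition state of the substituted carbon at nitrogen path. I turn to the two carbons of the old double bond. On the substituted carbon at carbon path I read -0.29 e on C3 at the transition state of the substituted carbon at carbon path and -0.29 e on C1. On the substituted carbon at nitrogen path I read -0.28 e on C3 at the transition state of the substituted carbon at nitrogen path and -0.32 e on C1.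

Now the products, with both rings closed. The reaction energy in electronic energy between the separate, relaxed molecules of the two sides at ωB97M-V/def2-TZVP//B3LYP-D3(BJ)/def2-SVP in the gas phase on the substituted carbon at carbon path, -70.7 kcal/mol, and that on the substituted carbon at nitrogen path, -70.3 kcal/mol, are about the same.

One pair of barriers remains. The barrier in electronic energy above the separated molecules at B3LYP-D3(BJ)/def2-SVP in the gas phase on the substituted carbon at carbon path, 1.3 kcal/mol, is higher than that on the substituted carbon at nitrogen path, 0.1 kcal/mol.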